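Which groups sit on the reacting atoms of `COc1cccc(-[c:7]2[n:8][n:2][n:5](C)[n:6]2)c1>>COc1cccc([C:7]#[N+:6][N-:5]C)c1.[N:8]#[N:2]`? As drawn, from left to right, this step is a loss of dinitrogen from a 2-substituted tetrazole to a nitrile imine.

In the reactant, C7 carries a benzene ring with a methoxy group meta to the point of attachment. N5 carries a methyl group. N8, N2 and N6 carry no substituent.

How are these atoms linked? They make up a five-membered ring of one carbon and four nitrogens, in the sequence C7, N8, N2, N5, N6, with N6 bonded back to C7.

Which bonds break? C7-N8 breaks and N5-N2 breaks. N8 and N2, neighbours in the ring, leave as one molecule of dinitrogen, where a triple bond joins them.

What does the rest of the ring become? It becomes an open chain with the benzene ring on C7 and the methyl group on N5. A triple bond joins C7 and N6, N6 bears a formal positive charge and N5 a formal negative charge. The reactant as drawn has no formal charge.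

Does a bond form between new partners? None does: every bond of the products joins atoms already bonded in the reactant.

Nothing was optimised in a solvent model: the gas-phase geometries are kept, and the energy in such a model is computed on them as they are; a barrier is counted from the reactant at its lowest located minimum; the barriers told here are electronic energies, all at B3LYP-D3(BJ)/def2-SVP.

This step's barrier stands at 44.1 kcal/mol in the gas phase and at 47.4 kcal/mol in a conductor-like polarizable continuum model of acetonitrile; that makes a shift of +3.3 kcal/mol.

Looking at all 274 counted steps of this class, the shift of the barrier has +3.0 kcal/mol as its median and +1.0 kcal/mol to +3.6 kcal/mol as the span of eight in ten; this step is one of the counted; it lies within that span.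

With a further step of the class in view, add 3.0 kcal/mol to the value in the gas phase, and the result estimates that step's barrier in the conductor-like model of acetonitrile; that estimate has a margin of 2.0 kcal/mol, the farthest that the span runs from its median; the margin tells how well the one medium's barrier can stand in for the other's, nothing on the continuum model's accuracy; with 2.0 kcal/mol of margin on 3.0 kcal/mol, eight cases of ten share the sign of the shift, while its size runs from +1.0 kcal/mol to +3.6 kcal/mol.

On the present step 44.1 kcal/mol plus 3.0 kcal/mol comes out at 47.1 kcal/mol, beside 47.4 kcal/mol computed in the conductor-like model of acetonitrile, and that leaves 0.3 kcal/mol, inside the margin; with nothing added the gap would be 3.3 kcal/mol.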